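Which bonds change in this step, atom by atom, and what can its numbers tell me about a further step of its kind?

Let us begin with the drawing, and with what sits at each reacting atom: `CN(C)C(=O)[C:5]#[CH:6].C[S:8][OH:7]>>CN(C)C(=O)[C:5](=[CH2:6])[S@@:8](C)=[O:7]`. On the left, the alkyne `[CH:6]#[C:5]C(=O)N(C)C` has C5 and C6 at the two ends of its triple bond. C5 carries the dimethylamide group, attached through the carbonyl carbon, and C6 carries one hydrogen. In the sulfenic acid `C[S:8][OH:7]`, S8 carries a methyl group and O7, and O7 carries H7. As drawn, from left to right, this step is a syn addition of a sulfenic acid to an alkyne over five centres, giving the vinyl sulfoxide.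

Now take the right-hand side, where the two molecules have become the single molecule `[CH2:6]=[C:5](C(=O)N(C)C)[S@@:8](C)=[O:7]`. Two bonds are new here: C6-H7 forms, and C5-S8 forms. One bond is gone: O7-H7 breaks, and H7 passes from O7 to C6. C6 now carries two hydrogens, and it is the methylene end of the double bond. C5 carries three partners: C6, the carbonyl carbon of the dimethylamide group, and S8. C6-C5 is drawn triple on the left and double on the right. The sulfur-oxygen bond is drawn single on the left and double on the right. S8 carries the methyl group, O7 and C5, and the product is drawn with a defined configuration at this sulfur.

The geometries come from B3LYP-D3(BJ)/def2-SVP and stay the same at both levels; electronic energies in the gas phase are used throughout; by reaction energy is meant the difference between the separate, relaxed molecules of the two sides. The reaction energy of this step is -28.8 kcal/mol at B3LYP-D3(BJ)/def2-SVP, -34.0 kcal/mol at B3LYP-D3(BJ)/def2-TZVP, a shift of -5.2 kcal/mol. Within the class, over 289 counted steps, the median shift is -5.9 kcal/mol, with eight of ten between -6.6 kcal/mol and -4.5 kcal/mol; this step is among those counted and lies inside that span. With a further step of this class in hand, take 5.9 kcal/mol off its reaction energy at B3LYP-D3(BJ)/def2-SVP to estimate the one at B3LYP-D3(BJ)/def2-TZVP, with a margin of 1.4 kcal/mol (how far the span above reaches from its median); what the margin covers is the shift's spread among the counted steps, not the error of either level. Worked on this step, -28.8 kcal/mol less 5.9 kcal/mol makes -34.7 kcal/mol, against -34.0 kcal/mol at B3LYP-D3(BJ)/def2-TZVP; the difference, 0.7 kcal/mol, is inside the margin.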